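A: In `c1ccc(OCc2cc(=O)[c:9]([O-:5])co2)c2ncccc21.[CH3:1][Cl:3]>>c1(OCc2oc[c:9]([O:5][CH3:1])c(c2)=O)cccc2c1nccc2.[Cl-:3]`, O5-C1 forms and C1-Cl3 breaks.

B: As drawn, the step is an SN2 attack on an alkyl halide by an aryloxide.

A: In the reactants O5 carries the negative charge and is bonded to the ring carbon C9, while C1 is the methyl carbon bonded to Cl3. In the products the methyl group is bonded to O5, and chloride stands alone.

B: What is open, then? How high is the saddle point between these two sides? Does one number answer that, or does the answer change with the kind of energy and with the zero of the count?

A: Take the bare electronic energy first. For what comes, gas-phase electronic energy is meant, counted from the separate molecules, unless noted. A neural network potential named OrbMol v2 produced both geometries and energies. The saddle point shows a barrier that comes to 2.5 kcal/mol above the isolated molecules, in electronic energy. One initial conformer underlies the barrier.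

B: And what is the next kind of energy?

A: Free energy, and its low modes need a word. The treatment after Grimme places each vibration's entropy between that of a harmonic oscillator and that of a free rotor, the softer the vibration the closer to the rotor, while zero-point energy and enthalpy stay harmonic. The saddle point then shows a barrier that comes to 14.5 kcal/mol above the separated molecules, in free energy (low modes after Grimme, 298 K, 1 atm). The barrier measured from the separate molecules climbs by 12.0 kcal/mol as free energy takes the place of electronic energy.

B: Is there a second place to count from?

A: Yes, the two partners form a minimum of their own. The saddle point then shows a barrier that comes to 14.6 kcal/mol above the partners' complex, in electronic energy.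

B: How far apart do the two zeros lie?

A: The electronic barrier is 12.1 kcal/mol higher from the two partners' complex than from the separate molecules.

B: And in free energy, with that same minimum?

A: The saddle point shows a barrier that comes to 15.9 kcal/mol above the complex of both partners, in free energy. The potential imitates ωB97M-V/def2-TZVPD.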